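Which bonds have to be made and broken in the step `c1cc([C@@H:8]([C:5]#[CH:6])[O:3][CH:1]=[CH2:2])co1>>c1cc([CH:8]=[C:5]=[CH:6][CH2:2][CH:1]=[O:3])co1`, and what barrier does that step have?

C2-C6 has to be made and O3-C8 has to be broken. The step drawn here, read from left to right, is a propargyl Claisen-type [3,3]-sigmatropic rearrangement to an allene.

The reactant is a single molecule, an ether whose oxygen O3 links two carbon groups. On one side of O3 stands a vinyl group: C1 bears one hydrogen and is double-bonded to the methylene end C2. On the other side stands C8, a stereocentre as drawn, which bears one hydrogen, a furan ring and the alkyne carbon C5. C5 is joined by a triple bond to C6, the terminal carbon, which bears one hydrogen. The furan ring has five atoms, four carbons and one oxygen, and it is joined to C8 through a ring carbon that is not bonded to the ring oxygen. None of the bonds of this ring changes between the two drawings.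

The reacting atoms run as one chain, C2, C1, O3, C8, C5, C6, and the two ends of this chain, C2 and C6, are the atoms that become bonded. At the saddle point these six atoms form a ring. Four bonds of the chain change their order as drawn. C1-O3 rises to a double bond. C2-C1 drops to a single bond. C8-C5 rises to a double bond. C5-C6 drops to a double bond.

New in the product are the C2-C6 bond, an aldehyde group made of C1 and O3, and an allene running through C8, C5 and C6. C2 is now a methylene group, and the furan ring stays on C8, which is drawn with no stereo mark.

Geometries from B3LYP-D3(BJ)/def2-SVP; on them electronic energies in the gas phase, barriers from the reactant at its lowest located minimum. From B3LYP-D3(BJ)/def2-SVP to B3LYP-D3(BJ)/def2-TZVP this step's barrier goes from 23.1 kcal/mol to 21.4 kcal/mol: by -1.7 kcal/mol. Among the 112 steps of its class computed alike the median move is -1.1 kcal/mol; between -1.8 kcal/mol and +0.3 kcal/mol lie eight of ten: this step lies inside that span. What to allow for on a next step of this class computed alike: 1.4 kcal/mol around the barrier at B3LYP-D3(BJ)/def2-SVP with the class's median added, as in eight of ten or more of these steps. For this step the sum is 22.0 kcal/mol and the barrier at B3LYP-D3(BJ)/def2-TZVP 21.4 kcal/mol: 0.6 kcal/mol apart, within the allowance; taken as it is, the barrier at B3LYP-D3(BJ)/def2-SVP misses that at B3LYP-D3(BJ)/def2-TZVP by 1.7 kcal/mol; this step is one of the 112 steps counted.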